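On seeing the structures, the forecaster thought of a many-bond fragmentation with a rearrangement built into it. The reactant `C[C:2]1(C)O[CH:8]1[C:9]1(C)[O:3][CH2:6]1` holds two three-membered oxygen rings that meet at the single bond between C8 and C9. The products are the four-membered ring `C[C:2]1(C)O[CH:8]=[C:9]1C` and `[O:3]=[CH2:6]`. Between these pictures C2-C8 breaks and C9-C2 forms, so C2 changes its carbon neighbour. C9-O3 breaks and C9-C6 breaks, so O3 and C6 depart as one small molecule.

The forecaster reasoned that opening two small rings and making two pi bonds should help the step. It reasoned that a four-membered unsaturated ring would have to be paid for, and that every bond would have to reorganise in one transition state with no intermediate to rest in. The forecaster argued that the two methyl groups on C2 should support positive character on that carbon as it leaves C8. It thought that the methyl group on C9 would help C9 as its oxygen departs. Even so, the forecaster expected an uncatalysed opening of both rings with a carbon shift to carry a barrier above that of ordinary pericyclic steps. For the geometry, the forecaster pictured C2-C8 as stretched but not broken, and it expected C9-O3 to be stretched as well. In the forecaster's view the transition state would be neither reactant-like nor product-like, so it guessed a central one.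

The geometry of the saddle point comes next. The calculation gives C9-C2 at 2.04 Å and C2-C8 at 1.82 Å and C9-C6 at 1.60 Å and C9-O3 at 2.20 Å at the transition state. On the two bonds of the migrating carbon: C2-C8 at the transition state, 1.82 Å, is shorter than C9-C2, 2.04 Å. How much bonding these distances carry needs a definition: by bond order is meant the Wiberg bond order in the IAO basis, by charge the IAO charge, at B3LYP-D3(BJ)/def2-SVP on the data set's geometries. On the shift of C2 the calculation gives a C9-C2 bond order of 0.40 at the transition state and a C2-C8 bond order of 0.40. For the ring that is taken apart: the bond order of C9-C6 at the transition state, 0.82, is larger than that of C9-O3, 0.25. As shares of each bond's change, C9-O3 has made 73% of its change in bond order at the transition state, and C9-C6 has made 16% of its change in bond order. For the migrating pair, C2-C8 has made 59% of its change in bond order, and C9-C2 has made 41% of its change in bond order. Over the whole set, the four forming and breaking bonds have made 47% of their change in bond order on average. The charges the calculation gives include a charge of 0.31 e on C2 and a charge of -0.60 e on O3.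

The question of height remains, and it needs a convention: unless something else is named, an energy here is an electronic energy at B3LYP-D3/TZVP in the gas phase, and a barrier is counted from the reactant as the data set optimised it on its own. The saddle point and the energies, at B3LYP-D3/TZVP, come from the RGD1 data set, which assigned the saddle point to this reaction with a trained classifier and reports no path followed from it at a DFT level; ours, on the data set's geometries, are the bond orders and charges, at B3LYP-D3(BJ)/def2-SVP. The calculation gives a barrier in electronic energy at B3LYP-D3/TZVP in the gas phase (above the reactant as the data set optimised it on its own) that comes to 69.2 kcal/mol. Between the two sides it gives a 7.5 kcal/mol reaction energy in electronic energy at B3LYP-D3/TZVP in the gas phase (between the molecules of the two sides, each as the data set optimised it on its own). For the back reaction it gives a 61.7 kcal/mol reverse barrier in electronic energy at B3LYP-D3/TZVP in the gas phase (above the separate products, each as the data set optimised it on its own).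

The verdicts can be taken item by item. On the height: the blind forecast of 58.0 kcal/mol for the barrier in electronic energy at B3LYP-D3/TZVP in the gas phase (above the reactant as the data set optimised it on its own) was 11.2 kcal/mol too low. On the bond that C2 gives up: the blind forecast of 2.10 Å for C2-C8 at the transition state was 0.28 Å too long. On the carbon-oxygen bond of the departing ring: the forecast of 1.90 Å for C9-O3 was 0.30 Å too short. On the character of the saddle point: the blind forecast that the transition state would be central holds: this is a central transition state.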